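Notes to self on a forecast-versus-calculation check. The forecaster saw the two structures, `CO[C@H:9]([C:1]#[CH:8])[O:2][CH:4]=[CH2:3]` going to `CO[CH:9]=[C:1]=[CH:8][CH2:3][CH:4]=[O:2]`, the list of bonds that change, and the method to be used. It saw no energy, no length and no bond order from the calculation.

What anyone can read off the drawing: C3-C8 forms and O2-C9 breaks. C9 carries the methoxy group, the alkyne carbon C1 and the ether oxygen O2. O2 is tied to the vinyl group made of C4 and C3. In the product C1 sits in the middle of an allene between C9 and C8, and C4 is the carbon of an aldehyde. The reacting atoms C8, C1, C9, O2, C4 and C3 form a ring of six atoms at the transition state.

Now the forecaster's chain of thought. The forecaster pictured a single sigmatropic shift around that ring, and it expected no intermediate. The forecaster reasoned that the methoxy oxygen on C9 would feed its lone pair into a positive charge developing at C9. It expected this to let the cleavage at C9 run ahead of the carbon-carbon bond making. The forecaster thought the same donation should bring the barrier below that of the parent compound lacking the methoxy group. It reasoned that building the allene would cost something, so the barrier should not go down too much. For the forming bond the forecaster expected a long contact, since an alkyne end is involved and the bias should be dissociative. The breaking bond to oxygen was expected to be stretched further by the methoxy donor. The forecaster reasoned that cleavage would be advanced while bond making and the allene would be incomplete, so it guessed a central transition state.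

On to the computed saddle point, geometry to begin with. The optimised structure has a single imaginary frequency of 451i cm-1, and the path runs in one stage. The new carbon-carbon contact comes out with C3-C8 measuring 2.35 Å at the transition state, against C3-C8 measuring 1.51 Å at the product end of the path. The blind forecast of 2.35 Å for C3-C8 at the transition state was exactly right, which counts as a hit. For the ether bond the calculation finds O2-C9 measuring 1.84 Å, starting from O2-C9 measuring 1.42 Å at the reactant end of the path. On this length, the blind forecast of 2.02 Å for O2-C9 at the transition state was 0.18 Å too long.

Next, the energy. A convention for later: what follows is electronic energy at ωB97M-V/def2-TZVP on geometries from B3LYP-D3(BJ)/def2-SVP in the gas phase wherever nothing else is named, with each barrier counted from the reactant at its lowest located minimum. The climb to the saddle point is a 27.5 kcal/mol barrier in electronic energy above the reactant at its lowest located minimum at ωB97M-V/def2-TZVP//B3LYP-D3(BJ)/def2-SVP in the gas phase. The blind forecast of 27.0 kcal/mol for the barrier in electronic energy above the reactant at its lowest located minimum at ωB97M-V/def2-TZVP//B3LYP-D3(BJ)/def2-SVP in the gas phase was 0.5 kcal/mol too low, which counts as a hit. For the whole step the computation yields a reaction energy in electronic energy between the separate, relaxed molecules of the two sides at ωB97M-V/def2-TZVP//B3LYP-D3(BJ)/def2-SVP in the gas phase that comes to -20.5 kcal/mol.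

Then the question of how far along the saddle point lies. Definitions to remember: charges are IAO charges and bond orders are Wiberg bond orders in the IAO basis, at B3LYP-D3(BJ)/def2-SVP. In these terms C3-C8 has made 25% of its change in bond order at the transition state, and O2-C9 has made 50% of its change in bond order. On average the two forming and breaking bonds stand at 38% of their change in bond order. The calculation also assigns a synchronicity of 0.67 at the transition state. As to where that places the saddle point, the blind forecast that the transition state would be central does not hold: the transition state is early.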